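As drawn in `COC(=O)[c:7]1[n:6][n:11][cH:8][n:4][n:3]1.CC(C)[C:9]#[CH:2]>>COC(=O)[C@@:7]12[N:6]=[N:11][C@@H:8]([N:4]=[N:3]1)[CH:2]=[C:9]2C(C)C`, the methyl ester group sits on C7 of the azine and a hydrogen on C8, while the isopropyl group sits on the internal alkyne carbon C9 and a hydrogen on the terminal carbon C2. The step drawn here, read from left to right, is a Diels-Alder reaction of an azine with an alkyne. The azine is a six-membered ring of four nitrogen atoms and two carbon atoms. Its nitrogen atoms stand in two pairs, N3 with N4 and N6 with N11, and each pair links C7 to C8, which face each other across the ring. The right side of the arrow holds a single bicyclic molecule, in which C7 and C8 are the bridgeheads of three bridges of two atoms each: N3 and N4, N6 and N11, C9 and C2. Two bonds are new on the product side. C7-C9 forms between the carbon bearing the ester group and the carbon bearing the isopropyl group, and C8-C2 forms between the two carbons bearing hydrogen. No link between two atoms is gone as drawn. C7-N3, C7-N6, N4-C8 and N11-C8 each drop to a single bond, N3-N4 and N6-N11 each rise to a double bond, and C9-C2 drops from a triple bond to a double bond. C7 and C8 have three neighbours each on the left and four each on the right. Each reaction energy is the difference between the separate, relaxed molecules of the two sides: what the product side has, less what the reactant side has; the geometries, the harmonic frequencies and the energies all come from one level, B3LYP-D3(BJ)/def2-SVP in the gas phase; throughout this class two molecules become one. This step's reaction energy: -43.5 kcal/mol in electronic energy, -40.0 kcal/mol with zero-point energy; the correction is +3.5 kcal/mol. Zero-point energy is what vibrations hold even at absolute zero, and the correction is its change from the reactant side to the product side; one molecule made from two has more vibrations than the two had together. For the 30,156 computed steps of whatever class in which two molecules become one, the largest with 28 non-hydrogen atoms, the median correction is +4.5 kcal/mol, four in five from +3.4 kcal/mol to +5.6 kcal/mol; so the rule by the count of molecules reads, for a step of no known class: its electronic reaction energy plus 4.5 kcal/mol, with 1.1 kcal/mol as the margin. That count is mostly of cycloadditions, though, and a whole class of any kind can lie outside its margin. Narrowed to this class (182 counted steps) the median correction is +3.5 kcal/mol and four in five fall between +3.0 kcal/mol and +3.9 kcal/mol; this step lies inside that range. The reaction energy with zero-point energy of a further step of this class is estimated as its electronic reaction energy plus 3.5 kcal/mol, the margin being 0.5 kcal/mol, that range's farthest reach from its median, which covers at least four in five of the counted steps; a margin here is on the correction alone, not on the reaction energy's own accuracy. The rule by the count of molecules, worked on this step, gives -39.0 kcal/mol where the calculation has -40.0 kcal/mol: 1.0 kcal/mol apart, inside that rule's margin of 1.1 kcal/mol. The class's rule on this step: -43.5 kcal/mol plus 3.5 kcal/mol gives -40.0 kcal/mol, which is the computed value to the tenth; of the two the class's rule lands nearer.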